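The reaction `CC/[CH:7]=[CH:6]/[CH:5]=[CH2:8].FC[CH:4]=[O:3]>>CC[C@@H:7]1[CH:6]=[CH:5][CH2:8][O:3][C@H:4]1CF` requires two new bonds, C7-C4 and C8-O3. The carbonyl bond C4-O3 drops to a single bond. Along the diene chain, C7-C6 drops to a single bond and C5-C8 drops to a single bond, while C6-C5 rises to a double bond. The ring that closes in the product contains O3, C4, C7, C6, C5 and C8, with the ethyl group on C7 and the fluoromethyl group on C4. The step drawn here, read from left to right, is a hetero-Diels-Alder reaction of a diene with a heterodienophile. At the saddle point the reacting atoms form a ring of six atoms, and the transition state is exo. That saddle point and the minima on both sides were optimised at B3LYP-D3(BJ)/def2-SVP; every other level here is a single point on those geometries. How high is the barrier, what reaction energy comes with it, and how far do these numbers differ from level to level?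

The level is B3LYP-D3(BJ)/def2-SVP in the gas phase, the energies are given in electronic energy and a barrier is counted from the separated molecules, unless something else is named. The optimised structures carry a 19.1 kcal/mol barrier in electronic energy above the separated molecules at B3LYP-D3(BJ)/def2-SVP in the gas phase, alongside a reaction energy that comes to -27.4 kcal/mol in electronic energy between the separate, relaxed molecules of the two sides at B3LYP-D3(BJ)/def2-SVP in the gas phase. The next single point keeps the basis set and leaves out the dispersion term. It yields a 27.0 kcal/mol barrier in electronic energy above the separated molecules at B3LYP/def2-SVP//B3LYP-D3(BJ)/def2-SVP in the gas phase, alongside a reaction energy that comes to -19.2 kcal/mol in electronic energy between the separate, relaxed molecules of the two sides at B3LYP/def2-SVP//B3LYP-D3(BJ)/def2-SVP in the gas phase. At B3LYP-D3(BJ)/def2-SVP, in electronic energy, the D3(BJ) dispersion term lowers the barrier, counted from the separated molecules, by 7.9 kcal/mol.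

A different functional enters next, with two basis sets in turn. The first of these single points yields a 21.1 kcal/mol barrier in electronic energy above the separated molecules at M06-2X/6-31G(d)//B3LYP-D3(BJ)/def2-SVP in the gas phase, alongside a reaction energy that comes to -34.0 kcal/mol in electronic energy between the separate, relaxed molecules of the two sides at M06-2X/6-31G(d)//B3LYP-D3(BJ)/def2-SVP in the gas phase. In electronic energy in the gas phase, the change from B3LYP-D3(BJ)/def2-SVP to M06-2X/6-31G(d)//B3LYP-D3(BJ)/def2-SVP raises the barrier, counted from the separated molecules, by 2.0 kcal/mol. The second basis set brings a 24.2 kcal/mol barrier in electronic energy above the separated molecules at M06-2X/6-311+G(d,p)//B3LYP-D3(BJ)/def2-SVP in the gas phase, alongside a reaction energy that comes to -28.6 kcal/mol in electronic energy between the separate, relaxed molecules of the two sides at M06-2X/6-311+G(d,p)//B3LYP-D3(BJ)/def2-SVP in the gas phase. In electronic energy in the gas phase, the change from B3LYP-D3(BJ)/def2-SVP to M06-2X/6-311+G(d,p)//B3LYP-D3(BJ)/def2-SVP raises the barrier, counted from the separated molecules, by 5.1 kcal/mol.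

The last two levels share one basis set and differ in functional. The first of them has a 27.6 kcal/mol barrier in electronic energy above the separated molecules at ωB97X-D/def2-TZVP//B3LYP-D3(BJ)/def2-SVP in the gas phase, alongside a reaction energy that comes to -25.0 kcal/mol in electronic energy between the separate, relaxed molecules of the two sides at ωB97X-D/def2-TZVP//B3LYP-D3(BJ)/def2-SVP in the gas phase. In electronic energy in the gas phase, the change from B3LYP-D3(BJ)/def2-SVP to ωB97X-D/def2-TZVP//B3LYP-D3(BJ)/def2-SVP raises the barrier, counted from the separated molecules, by 8.5 kcal/mol. The final level has a 26.0 kcal/mol barrier in electronic energy above the separated molecules at ωB97M-V/def2-TZVP//B3LYP-D3(BJ)/def2-SVP in the gas phase, alongside a reaction energy that comes to -26.8 kcal/mol in electronic energy between the separate, relaxed molecules of the two sides at ωB97M-V/def2-TZVP//B3LYP-D3(BJ)/def2-SVP in the gas phase. In electronic energy in the gas phase, the change from B3LYP-D3(BJ)/def2-SVP to ωB97M-V/def2-TZVP//B3LYP-D3(BJ)/def2-SVP raises the barrier, counted from the separated molecules, by 6.9 kcal/mol.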